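`COC(=O)[CH:2]=[N+:3]=[N-:1].C1[CH:5]=[CH:7]1`

Notes to self, diazo ester plus cyclopropene. The ring in which the bonds change runs C2, N3, N1, C7, C5 and back to C2: five reacting atoms at the saddle point, where the ester carbonyl group is s-trans to the reacting C2-N3 double bond. Three of them come from the diazo compound `COC(=O)[CH:2]=[N+:3]=[N-:1]`, where C2 carries the ester group and a hydrogen, N3 has the formal positive charge and N1 the formal negative one. The other two are the alkene carbons of `C1[CH:5]=[CH:7]1`, a three-membered carbocycle whose remaining atom is a methylene group.

Reading the drawn structures forward: C2-C5 forms and N1-C7 forms, two new bonds in the same step. C2-N3 drops to a single bond, and C5-C7 drops to a single bond as well. In the product `COC(=O)[C@@H:2]1[N:3]=[N:1][C@@H:7]2C[C@H:5]12` the formal charges are gone, N3 and N1 are drawn with a double bond between them, and the old three-membered carbocycle survives, sharing its C5-C7 edge with the new heterocycle. C2, C5 and C7 are all stereocentres in the product.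

Questions to keep open while reading on. How high is the barrier for closing this ring? What is the energy of the bicyclic product against the two starting molecules? And how does each of these figures come out when the level is changed while the geometries are kept?

Convention before any energy: what follows is electronic energy at B3LYP-D3(BJ)/def2-SVP in the gas phase wherever nothing else is named, with each barrier counted from the separated molecules. All structures, saddle point and minima alike, were optimised at that level, and every other level is a single point on them.

At the geometry's own level the result is a barrier in electronic energy above the separated molecules at B3LYP-D3(BJ)/def2-SVP in the gas phase that comes to 8.2 kcal/mol. The step as a whole has a reaction energy of -52.6 kcal/mol in electronic energy between the separate, relaxed molecules of the two sides at B3LYP-D3(BJ)/def2-SVP in the gas phase.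

Now the same functional name with the dispersion term left off. There the climb appears as a barrier in electronic energy above the separated molecules at B3LYP/def2-SVP//B3LYP-D3(BJ)/def2-SVP in the gas phase that comes to 14.9 kcal/mol. As for the shift, in electronic energy in the gas phase, the change from B3LYP-D3(BJ)/def2-SVP to B3LYP/def2-SVP//B3LYP-D3(BJ)/def2-SVP raises the barrier, counted from the separated molecules, by 6.8 kcal/mol. The product side has a reaction energy of -46.7 kcal/mol in electronic energy between the separate, relaxed molecules of the two sides at B3LYP/def2-SVP//B3LYP-D3(BJ)/def2-SVP in the gas phase.

Next level in the set. The calculation finds a barrier in electronic energy above the separated molecules at M06-2X/def2-TZVP//B3LYP-D3(BJ)/def2-SVP in the gas phase that comes to 13.8 kcal/mol. Against the starting level, in electronic energy in the gas phase, the change from B3LYP-D3(BJ)/def2-SVP to M06-2X/def2-TZVP//B3LYP-D3(BJ)/def2-SVP raises the barrier, counted from the separated molecules, by 5.6 kcal/mol. For the whole step I note a reaction energy of -53.0 kcal/mol in electronic energy between the separate, relaxed molecules of the two sides at M06-2X/def2-TZVP//B3LYP-D3(BJ)/def2-SVP in the gas phase.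

Final level of the four. The single points yield a barrier in electronic energy above the separated molecules at ωB97X-D/6-311+G(d,p)//B3LYP-D3(BJ)/def2-SVP in the gas phase that comes to 12.5 kcal/mol. With it comes a reaction energy of -57.5 kcal/mol in electronic energy between the separate, relaxed molecules of the two sides at ωB97X-D/6-311+G(d,p)//B3LYP-D3(BJ)/def2-SVP in the gas phase. For the shift, in electronic energy in the gas phase, the change from B3LYP-D3(BJ)/def2-SVP to ωB97X-D/6-311+G(d,p)//B3LYP-D3(BJ)/def2-SVP raises the barrier, counted from the separated molecules, by 4.3 kcal/mol.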